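At the reactant end of the path every bond is still as drawn, and the molecule is `Fc1ccccc1/[CH:1]=[CH:8]\[CH2:9][SiH3:5]`. The other end of the path is `Fc1ccccc1[C@@H:1]([CH:8]=[CH2:9])[SiH3:5]`. The step drawn here, read from left to right, is a 1,3-silyl shift of an allylsilane.

Consider the reactant atom by atom. C1, C8 and C9 form a chain of three carbons. C1 and C8 are joined by the double bond, which is drawn cis: the aryl ring on C1 and the methylene carbon C9 on C8 stand on the same side of it. C1 and C8 each carry one hydrogen. C9 carries two hydrogens and is bonded to C8 and to Si5. Si5 is the silicon of a silyl group, and its three remaining substituents are all hydrogens. The aryl ring on C1 is a benzene ring with one fluorine, which sits on the ring carbon next to the carbon bearing C1. Among the three carbons of the chain, C1 alone bears a group other than hydrogen and the silyl-bearing link; C8 carries hydrogen and chain carbons only.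

Now read the change from the two structures. The bond Si5-C1 forms and the bond Si5-C9 breaks, so the silyl group passes from one end of the three-carbon chain to the other. C8 is bonded to silicon in neither structure. Within the chain, C9-C8 rises to a double bond and C8-C1 drops to a single bond. The double bond has therefore moved along the chain, and C8 and C9 now make up a vinyl group with its methylene end at C9.

In the product, C1 carries four different substituents: the fluorinated aryl ring, the vinyl group, the silyl group and one hydrogen. It is a stereocentre, drawn here as a single configuration, and the reactant has no such centre. The benzene ring and its fluorine are drawn alike on both sides. Reactant and product are isomers, and no second molecule takes part in the step as drawn.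

Where, between these two structures, does the saddle point stand?

A bond's progress is the share made of its change in Wiberg bond order from end to end of the path; the energies, electronic, in the gas phase, at B3LYP-D3(BJ)/def2-SVP, count from the minimum at the reactant end of the path. This step's barrier is 47.1 kcal/mol and its reaction energy +3.7 kcal/mol. The saddle point in numbers: Si5-C1 2.40 Å (bond order 0.21) and Si5-C9 2.42 Å (bond order 0.21). There the two forming and breaking bonds have come 49% of their way on the mean; in its class, 45 steps computed alike, the median is 52% and eight of ten lie between 50% and 54%: this step lies at the lower edge of that span, within a point of its end. Halved at the median of their reaction energies, +4.2 kcal/mol, these steps show a median of 51% at the saddle points of the less uphill half and of 53% in the other half: in this class the bonds have come less far at the saddle points of the less uphill steps; this step is of the less uphill half. Its class beside two others computed alike, in the order of their median reaction energies; each gives that median and the median of how far the bonds have come at the saddle points: an epoxidation of an alkene by a peracid (the Prilezhaev reaction), 176 steps: -53.6 kcal/mol, 27%; a [3,3]-sigmatropic rearrangement of an allylic cyanate or thiocyanate to an isocyanate or isothiocyanate, 162 steps: -29.8 kcal/mol, 38%; this step's class, 45 steps: +4.2 kcal/mol, 52%. Over the steps of this step's class the bond in Si5-C1's place is the further along at the saddle point in 0 of every 100, the one in Si5-C9's place in 100; in 0 the two are level or no call can be made; in this step Si5-C9 is the further along. On a next step of this step's class allow for 2 points to either side of the class's median: eight of ten or more of its steps lie within that; less far the less uphill that next step is.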